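The groups at the reacting atoms can be read straight off the drawing: `CC(=O)[C:3]#[N+:9][O-:5].OC[C:8]#[CH:2]>>CC(=O)[c:3]1[n:9][o:5][cH:2][c:8]1CO`. On the left, C3 carries an acetyl group, whose carbonyl carbon is bonded directly to C3. C3 is joined to N9 by a triple bond, N9 bears the formal positive charge, and O5, bonded to N9, bears the formal negative charge. In the other reactant, C8 carries a hydroxymethyl group, C2 carries one hydrogen, and a triple bond joins C8 to C2.

What are the two molecules, then? The first, `CC(=O)C#[N+][O-]`, is a nitrile oxide with an acetyl group on its carbon. The second, `C#CCO`, is propargyl alcohol, an alkyne with a hydrogen at one end and a hydroxymethyl group at the other.

As drawn, from left to right, this step is a 1,3-dipolar cycloaddition of a nitrile oxide to an alkyne.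

Which atoms become bonded? Two bonds form: C3-C8 and O5-C2. The carbon of the nitrile oxide thus joins the alkyne carbon that bears the hydroxymethyl group, and the oxygen of the nitrile oxide joins the alkyne carbon that bears the hydrogen. No bond breaks as drawn: every atom bonded to a neighbour on the left is still bonded to that neighbour on the right.

What becomes of the old bonds between the reacting atoms? C3-N9 and C8-C2 are triple bonds on the left and ring bonds on the right. N9-O5 links the same two atoms on both sides.

Where do the groups end up? The product, `CC(=O)[c:3]1[n:9][o:5][cH:2][c:8]1CO`, has a ring of five atoms, running C3, N9, O5, C2, C8 and back to C3. The acetyl group stays on C3, which has N9 and C8 as ring neighbours. The hydroxymethyl group stays on C8, which has C3 and C2 as ring neighbours, and so the two substituted ring carbons are bonded to each other. C2 keeps its hydrogen and lies between C8 and O5.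

And the saddle point itself? There the reacting atoms C3, N9, O5, C2 and C8 form a ring of five atoms, closed by the two forming bonds, C3-C8 on one side and O5-C2 on the other.

How far a bond has come means the share that it has made of its change in Wiberg bond order between the path's two ends; energies are electronic, at B3LYP-D3(BJ)/def2-SVP, in the gas phase, counted from the complex of the two partners. The barrier comes to 14.2 kcal/mol, the reaction energy to -78.4 kcal/mol. At the saddle point C3-C8 measures 2.29 Å (bond order 0.24) and O5-C2 measures 2.38 Å (bond order 0.18).

On the mean the two forming bonds have come 18% of their way at the saddle point; the 118 steps of its class computed alike show a median of 18%, eight of ten between 16% and 20%: this step lies inside that span. Halved at the median of their reaction energies, -76.2 kcal/mol, these steps show a median of 17% at the saddle points of the more downhill half and of 19% in the other half: in this class the bonds have come less far at the saddle points of the more downhill steps; this step is of the more downhill half. Its class beside two others computed alike, in the order of their median reaction energies; each gives that median and the median of how far the bonds have come at the saddle points: this step's own class, 118 steps: -76.2 kcal/mol, 18%; 142 steps of the kind a loss of carbon dioxide from a beta-lactone ([2+2] cycloreversion to an alkene): -14.7 kcal/mol, 59%; 44 steps of the kind a loss of carbon dioxide from a 1,3,4-oxathiazol-2-one to a nitrile sulfide: +8.6 kcal/mol, 62%. On a next step of this step's class allow for 2 points to either side of the class's median: eight of ten or more of its steps lie within that; less far the more downhill that next step is.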